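Which way round does the alkyne add to the nitrone here, and what barrier does each orientation have?

Start with the drawings and look at each reacting atom in turn. The nitrone is `C=CC[N+:6](=[CH2:4])[O-:3]`. Its carbon end, C4, is a methylene end that carries two hydrogens and is double-bonded to N6. N6 bears the allyl group and a formal positive charge. It is joined to O3, which bears a formal negative charge. The alkyne is `CS[C:2]#[C:8]C`. Its two carbons, C2 and C8, are joined by the triple bond. C2 bears the methylthio group, with sulfur attached directly to it, and C8 bears a methyl group. So each end of the triple bond carries one substituent, and the two substituents differ.

The drawings allow two orientations. In one of them, C4-C2 forms and O3-C8 forms. The methylthio-bearing carbon is then bonded to the methylene carbon, and this is the path with the methylthio-bearing carbon at carbon, leading to `C=CC[N:6]1[CH2:4][C:2](SC)=[C:8](C)[O:3]1`. In the other orientation, C4-C8 forms and O3-C2 forms. The methylthio-bearing carbon is then bonded to oxygen, and this is the path with the methylthio-bearing carbon at oxygen, leading to `C=CC[N:6]1[CH2:4][C:8](C)=[C:2](SC)[O:3]1`. Both products hold a five-membered ring of N6, O3, C4, C2 and C8. On either path C4-N6 drops to a single bond and C2-C8 drops to a double bond.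

Here is what a forecaster working from the structures alone would say. The forecaster reasoned that lone-pair donation from sulfur would polarize the triple bond. It reasoned that C2 would become the positive end and that C8 would become the nucleophilic end. The forecaster argued that the methyl group would add mild donation onto C8. It thought that the occupied orbital of the alkyne would control the reaction through the vacant orbital of the nitrone on C4. The forecaster reasoned that C4 should pair with C8 and that O3 should then bond to C2. It thought that the nucleophilic oxygen should add to the positively polarized carbon. The forecaster argued that the other orientation would be mismatched at both ends. The forecaster expected that the path with the methylthio-bearing carbon at oxygen would have the lower barrier, and it guessed a size for the gap.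

Now to the energies: what follows is electronic energy at ωB97M-V/def2-TZVP on geometries from B3LYP-D3(BJ)/def2-SVP in the gas phase wherever nothing else is named, with each barrier counted from the separated molecules. The blind forecast that the methylthio-bearing carbon at oxygen path would have the lower barrier does not hold: the barrier in electronic energy above the separated molecules at ωB97M-V/def2-TZVP//B3LYP-D3(BJ)/def2-SVP in the gas phase on the methylthio-bearing carbon at oxygen path, 13.7 kcal/mol, is higher than that on the methylthio-bearing carbon at carbon path, 10.4 kcal/mol. On the size of the gap, the blind forecast of 4.0 kcal/mol for the gap by which the methylthio-bearing carbon at oxygen path would lie below the other, both barriers taken in electronic energy above the separated molecules at ωB97M-V/def2-TZVP//B3LYP-D3(BJ)/def2-SVP in the gas phase, came out 7.3 kcal/mol too large.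

Next, look at the saddle points themselves, one path at a time. The saddle point with the methylthio-bearing carbon at carbon shows C4-C2 at 2.23 Å and O3-C8 at 2.12 Å at the transition state of the methylthio-bearing carbon at carbon path. To say how far each bond has come, one convention is needed: bond orders are Wiberg bond orders in the IAO basis, at B3LYP-D3(BJ)/def2-SVP. C4-C2 has made 32% of its change in bond order at the transition state of the methylthio-bearing carbon at carbon path, and O3-C8 has made 28% of its change in bond order. Put side by side, at the transition state of the methylthio-bearing carbon at carbon path, C4-C2 and O3-C8 are about equally far along.

The saddle point with the methylthio-bearing carbon at oxygen shows C4-C8 at 2.12 Å and O3-C2 at 2.28 Å at the transition state of the methylthio-bearing carbon at oxygen path. C4-C8 has made 36% of its change in bond order, and O3-C2 has made 25% of its change in bond order. As for the place of these saddle points along the reaction, the transition state is early in both paths.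

Back to the heights of the two saddle points: the barrier in electronic energy above the separated molecules at ωB97M-V/def2-TZVP//B3LYP-D3(BJ)/def2-SVP in the gas phase of the methylthio-bearing carbon at oxygen path lies 3.3 kcal/mol above that of the methylthio-bearing carbon at carbon path. The methylthio-bearing carbon at carbon path is favoured over the methylthio-bearing carbon at oxygen path, of the paths computed.

For the ring products, the reaction energy in electronic energy between the separate, relaxed molecules of the two sides at ωB97M-V/def2-TZVP//B3LYP-D3(BJ)/def2-SVP in the gas phase on the methylthio-bearing carbon at carbon path, -53.0 kcal/mol, is lower than that on the methylthio-bearing carbon at oxygen path, -50.9 kcal/mol. A second pair of barriers closes the account: the barrier in electronic energy above the separated molecules at B3LYP-D3(BJ)/def2-SVP in the gas phase on the methylthio-bearing carbon at oxygen path, 7.5 kcal/mol, is higher than that on the methylthio-bearing carbon at carbon path, 5.6 kcal/mol.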